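Take the bonds that have to be made and broken in `CC[CH:4]=[N+:6]=[N-:2].C1CC[C:7](=[S:9])CC1>>CC[C@@H:4]1[N:6]=[N:2][C:7]2(CCCCC2)[S:9]1`. Two bonds form, C4-S9 and N2-C7. Does any bond break outright? As drawn, none does: C4-N6 drops to a single bond, and S9-C7 drops to a single bond. Now look at where the atoms sit. C4 carries the ethyl group and one hydrogen, N6 is the central nitrogen with its formal plus charge, and N2 is the end nitrogen with its formal minus charge. On the other partner, C7 belongs to a six-membered carbon ring and holds S9. In the product both formal charges are gone, and C7 holds S9 and N2 while it stays in that ring.

The step drawn here, read from left to right, is a 1,3-dipolar cycloaddition of a diazo compound to a thiocarbonyl group.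

At the saddle point the reacting atoms C4, N6, N2, C7 and S9 form a ring of five atoms. That saddle point and the minima on both sides were optimised at B3LYP-D3(BJ)/def2-SVP, and every other level you meet today is a single point on those geometries. What is open, then? What does each change of level do to the barrier? How high is the barrier at each level? And what is the reaction energy at each?

Unless the sentence names something else, read every energy as electronic energy at B3LYP-D3(BJ)/def2-SVP in the gas phase and every barrier as measured from the separated molecules.

Start with the changes. Begin with the level that keeps the name of the geometry's own level and carries a new basis set. In electronic energy in the gas phase, the change from B3LYP-D3(BJ)/def2-SVP to B3LYP-D3(BJ)/def2-TZVP//B3LYP-D3(BJ)/def2-SVP raises the barrier, counted from the separated molecules, by 2.6 kcal/mol. Now take a new name as well. In electronic energy in the gas phase, the change from B3LYP-D3(BJ)/def2-SVP to PBE0-D3(BJ)/def2-TZVP//B3LYP-D3(BJ)/def2-SVP raises the barrier, counted from the separated molecules, by 1.1 kcal/mol. One name remains. In electronic energy in the gas phase, the change from B3LYP-D3(BJ)/def2-SVP to ωB97M-V/def2-TZVP//B3LYP-D3(BJ)/def2-SVP raises the barrier, counted from the separated molecules, by 3.0 kcal/mol.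

And the barriers themselves, in that same order? Level after level on the same structures (the saddle point and the minima on both sides, from B3LYP-D3(BJ)/def2-SVP), the barrier in electronic energy above the separated molecules in the gas phase reads 4.1 kcal/mol at B3LYP-D3(BJ)/def2-SVP, 6.7 kcal/mol at B3LYP-D3(BJ)/def2-TZVP, 5.2 kcal/mol at PBE0-D3(BJ)/def2-TZVP and 7.1 kcal/mol at ωB97M-V/def2-TZVP.

Now turn to the two ends of the reaction, again level by level. Your starting figure is a reaction energy of -34.9 kcal/mol in electronic energy between the separate, relaxed molecules of the two sides at B3LYP-D3(BJ)/def2-SVP in the gas phase. Next stands a reaction energy of -30.3 kcal/mol in electronic energy between the separate, relaxed molecules of the two sides at B3LYP-D3(BJ)/def2-TZVP//B3LYP-D3(BJ)/def2-SVP in the gas phase. Then comes a reaction energy of -39.3 kcal/mol in electronic energy between the separate, relaxed molecules of the two sides at PBE0-D3(BJ)/def2-TZVP//B3LYP-D3(BJ)/def2-SVP in the gas phase, and the sequence ends with a reaction energy of -39.7 kcal/mol in electronic energy between the separate, relaxed molecules of the two sides at ωB97M-V/def2-TZVP//B3LYP-D3(BJ)/def2-SVP in the gas phase.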